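Read the groups off the drawing. In `COc1ccc([C@@H:6](C)[c:8]2[n:3][o:4][c:9](=O)[o:7]2)cc1`, C6 carries a hydrogen, a methyl group and a benzene ring with a methoxy group para to C6, and its fourth bond runs to C8 of a heterocycle. That heterocycle is a five-membered ring with one nitrogen, two oxygens and two carbons. C8 has three neighbours, C6, O7 and N3, with the double bond drawn to N3. N3 has two neighbours, C8 and O4, and bears no hydrogen. C9 has three neighbours: O4, O7 and an unlabelled carbonyl oxygen outside the ring. The whole step as drawn: `COc1ccc([C@@H:6](C)[c:8]2[n:3][o:4][c:9](=O)[o:7]2)cc1>>COc1ccc([C@@H:6](C)[N:3]=[C:8]=[O:7])cc1.O=[C:9]=[O:4]`.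

The step drawn here, read from left to right, is a loss of carbon dioxide from a dioxazolone to an isocyanate (the Lossen type).

On the right stand two molecules. One is the isocyanate `COc1ccc([C@@H:6](C)[N:3]=[C:8]=[O:7])cc1`, where N3 is bonded to C6 and doubly bonded to C8, and C8 is doubly bonded to O7. The other is carbon dioxide `O=[C:9]=[O:4]`, made of C9, O4 and the carbonyl oxygen. Now the bookkeeping. C6-N3 forms, the one new bond on the product side. C6-C8, N3-O4 and C9-O7 break, three bonds gone. C6 passes from C8 to N3. C8-O7 rises to a double bond. O4-C9 rises to a double bond too.

A reaction energy is the difference between the separate, relaxed molecules of the two sides; the geometries come from B3LYP-D3(BJ)/def2-SVP and stay the same at both levels; the energies are electronic, in the gas phase. From B3LYP-D3(BJ)/def2-SVP to ωB97M-V/def2-TZVP this step's reaction energy goes from -39.6 kcal/mol to -36.6 kcal/mol: a shift of +3.0 kcal/mol. Over 256 counted steps of this class, the median shift is +3.1 kcal/mol, with eight of ten between +2.8 kcal/mol and +3.5 kcal/mol; among those counted, this step lies inside that span. On a further step of the class, the class's rule gives its reaction energy at ωB97M-V/def2-TZVP as the one at B3LYP-D3(BJ)/def2-SVP plus 3.1 kcal/mol, give or take 0.4 kcal/mol, as far as that span reaches from the median; such a margin covers the move from one level to the other and says nothing of the error left at the second. This step by the rule: -39.6 kcal/mol plus 3.1 kcal/mol comes to -36.5 kcal/mol, where ωB97M-V/def2-TZVP gives -36.6 kcal/mol, 0.1 kcal/mol away, inside the margin.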